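`C[C:7](C)=[N+:1]=[N-:3].c1cc(C[C:4]#[CH:5])co1`

Which bonds have to be made and broken here: C7-C5, N3-C4, C7-N1, C5-C4? Read them off the reaction as drawn: `C[C:7](C)=[N+:1]=[N-:3].c1cc(C[C:4]#[CH:5])co1>>C[C:7]1(C)[N:1]=[N:3][C:4](Cc2ccoc2)=[CH:5]1`.

The step drawn here, read from left to right, is a 1,3-dipolar cycloaddition of a diazo compound to an alkyne.

What do you have on the left? In the diazo compound, C7 carries two methyl groups and is doubly bonded to N1; N1 bears the formal positive charge and is doubly bonded to N3, which bears the formal negative charge. Its partner is a terminal alkyne: C5 carries one hydrogen and is triply bonded to C4, and C4 carries a methylene group that leads to a furan ring, attached one carbon away from the ring oxygen. And on the right? You find one molecule, a five-membered ring running C7, N1, N3, C4, C5 and back to C7, with the formal charges gone. The new bonds are C7-C5, which joins the carbon with the two methyl groups to the carbon with the hydrogen, and N3-C4, which joins the end nitrogen to the carbon with the methylene group. What is lost? You see no pair of atoms come apart: C7-N1 drops to a single bond, and C5-C4 drops to a double bond.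

Reaction energies are differences between the separate, relaxed molecules of the two sides; electronic energies in the gas phase are used throughout; one set of geometries, optimised at B3LYP-D3(BJ)/def2-SVP, serves both levels. At M06-2X/def2-TZVP this step's reaction energy is -56.8 kcal/mol; at ωB97M-V/def2-TZVP it is -62.1 kcal/mol: the reaction energy shifts by -5.3 kcal/mol. Within the class, over 479 counted steps, shifts run from -6.2 kcal/mol to -4.4 kcal/mol in eight cases of ten, with a median of -5.3 kcal/mol; this step, one of those counted, lies inside that span. As to a further step of the class, the reaction energy at ωB97M-V/def2-TZVP is estimated as the one at M06-2X/def2-TZVP less 5.3 kcal/mol, allowing 0.9 kcal/mol, that span's farthest reach from its median; it is the shift's spread that the margin measures: how near either level comes to the true value is another matter. On this step -56.8 kcal/mol less 5.3 kcal/mol gives -62.1 kcal/mol, which is the value computed at ωB97M-V/def2-TZVP to the tenth.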